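On seeing `O=[C:2]=[C:1](Br)Br.[CH:9]#[CH:7]>>O=[C:2]1[C:1](Br)(Br)[CH:7]=[CH:9]1`, the forecaster reasoned that C2 would be the electrophilic site because the carbonyl oxygen would withdraw density from it. The step drawn here, read from left to right, is a [2+2] cycloaddition of a ketene with an alkyne to a cyclobutenone. Partner A is `O=[C:2]=[C:1](Br)Br`, which bears C1 and C2, and partner B is `[CH:9]#[CH:7]`, which bears C7 and C9.

The drawing fixes the bookkeeping. C1 carries both bromine atoms and C2 carries the oxygen, while C7 and C9 are the two carbons of the triple bond. C1-C7 and C2-C9 form, C1-C2 drops to a single bond, and C9-C7 drops to a double bond. The drawn product holds a four-membered ring.

The forecaster pictured partner B donating from its pi bond into an empty orbital at C2. By that picture C2-C9 should form first and should already be substantial at the transition state. The forecaster expected C1-C7 to be long at that point and only beginning to form. It was expected that C1 would pivot toward partner B only as this second bond started.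

On the height of the barrier, the forecaster reasoned that an alkyne would be a poorer partner for a ketene than an alkene. The forecaster argued that the carbons of the alkyne would be less polarizable and that the double bond inside the product ring would add cost. The two bromines should make this ketene more electrophilic than the parent, and that should work the other way. From this balance the forecaster inferred a figure for the barrier. One bond would be nearly formed and the other barely started, so the forecaster concluded that the transition state would be central on average over both bonds.

The calculation locates a saddle point with a single imaginary frequency of 291i cm-1. Begin with the new bond at C9. The optimised structure has C2-C9 at 1.74 Å at the transition state. The forecast of 1.82 Å for C2-C9 was 0.08 Å too long, which counts as a hit. The new bond at C7 comes next. Here the saddle point holds C1-C7 at 2.82 Å. The forecast of 2.45 Å for C1-C7 was 0.37 Å too short. The ring itself has C2-C9 at 1.50 Å at the product end of the path and C1-C7 at 1.51 Å. In the motion across the saddle point, C2-C9 makes up 98% of the stretching of the two forming bonds in the imaginary mode, and C1-C7 makes up 2% of the stretching of the two forming bonds in the imaginary mode.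

How far has each bond come? By bond order is meant the Wiberg bond order in the IAO basis, by charge the IAO charge, at B3LYP-D3(BJ)/def2-SVP. The saddle point carries a bond order of 0.55 for C2-C9 at the transition state and a bond order of 0.15 for C1-C7. Inside the partners the calculation shows a bond order of 1.42 for C1-C2 and a bond order of 2.37 for C9-C7. Measured from end to end of the path, C2-C9 has made 54% of its change in bond order, and C1-C7 has made 15% of its change in bond order. The two forming bonds have made 35% of their change in bond order on average. The blind forecast that the transition state would be central does not hold: this is an early transition state.

How high, then, is the climb? Unless something else is named, an energy here is an electronic energy at M06-2X/def2-TZVP on geometries from B3LYP-D3(BJ)/def2-SVP in the gas phase, and a barrier is counted from the separated molecules. The step as a whole comes with a reaction energy of -48.7 kcal/mol in electronic energy between the separate, relaxed molecules of the two sides at M06-2X/def2-TZVP//B3LYP-D3(BJ)/def2-SVP in the gas phase. The saddle point can be taken apart into the cost of distorting each molecule and the attraction between the distorted molecules. The 28.8 kcal/mol of electronic energy to distort partner A, the 6.3 kcal/mol of electronic energy to distort partner B and the electronic interaction energy of -16.2 kcal/mol between them add up to the barrier of 18.9 kcal/mol in electronic energy above the separated molecules at B3LYP-D3(BJ)/def2-SVP in the gas phase. For the frontier orbitals of the separated partners, the gap from the HOMO of partner A to the LUMO of partner B at B3LYP-D3(BJ)/def2-SVP, 7.5 eV, is larger than the gap from the HOMO of partner B to the LUMO of partner A at B3LYP-D3(BJ)/def2-SVP, 5.3 eV. The last question is how the height depends on the method. Keeping the structures of the saddle point and of the minima on both sides as B3LYP-D3(BJ)/def2-SVP gave them, the barrier in electronic energy above the separated molecules in the gas phase is 18.9 kcal/mol at B3LYP-D3(BJ)/def2-SVP, 15.7 kcal/mol at B3LYP-D3(BJ)/6-31G(d), 21.4 kcal/mol at M06-2X/6-31G(d), 17.2 kcal/mol at PBE0-D3(BJ)/def2-TZVP and 25.5 kcal/mol at M06-2X/def2-TZVP. The blind forecast of 26.0 kcal/mol for the barrier in electronic energy above the separated molecules at M06-2X/def2-TZVP//B3LYP-D3(BJ)/def2-SVP in the gas phase was 0.5 kcal/mol too high, which counts as a hit.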